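Which bonds have to be made and broken, and between which labelled atoms, in the reaction `C[C:7](Cl)=[C:3]=O.CC(C)C=[C:9]=[O:4]>>CC(C)/C=[C:9]1\[C@:7](C)(Cl)[C:3](=O)[O:4]1`? As drawn, from left to right, this step is a [2+2] cycloaddition of two ketenes to a 4-alkylidene beta-lactone (the diketene type).

Two bonds have to be made: C7-C9 and C3-O4. Nothing is severed outright. C7-C3 drops to a single bond, and C9-O4 drops to a single bond.

The left-hand molecule is a ketene in which C3 is the central carbon, doubly bonded to C7 on one side and to an unlabelled oxygen on the other. C7 is its substituted end and bears a methyl group and a chlorine atom. The right-hand molecule is also a ketene, with C9 as its central carbon. C9 is doubly bonded to O4 on one side and on the other to a carbon that bears one hydrogen and an isopropyl group. Neither C3 nor C9 carries any substituent in the reactants beyond its two double bonds.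

The new bond C7-C9 joins the substituted end of the chloro ketene to the central carbon of the isopropyl ketene. The new bond C3-O4 joins the central carbon of the chloro ketene to the terminal oxygen of the isopropyl ketene.

The product has a four-membered ring of C7, C9, O4 and C3. C7 now has four single bonds, to the methyl group, the chlorine atom, C3 and C9, and is drawn as a stereocentre. C3 keeps its unlabelled oxygen as a carbonyl oxygen and now also bears O4. C9 now bears O4 and C7 and keeps its double bond to the isopropyl-bearing carbon, which lies outside the ring.

B3LYP-D3(BJ)/def2-SVP, gas phase, for energies, geometries and harmonic frequencies alike; in this class two molecules meet at the saddle point, and both barriers count from the separated molecules. The energy that vibrations keep at absolute zero, the zero-point energy, differs between starting point and saddle point: that difference is added. The barrier goes from 18.6 kcal/mol in electronic energy to 19.3 kcal/mol with zero-point energy: by +0.7 kcal/mol. Over 272 counted reactions of the class: a median of +1.3 kcal/mol, +0.8 kcal/mol to +1.9 kcal/mol for four in five. A margin of 0.6 kcal/mol around the electronic barrier plus 1.3 kcal/mol took in at least four in five of these reactions: keep it for a further reaction. Here: 19.9 kcal/mol by the sum, 19.3 kcal/mol by the calculation: 0.6 kcal/mol apart, inside the margin.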